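Groups first. As drawn in `COC(OC)[C@@:8]1(C)[CH2:9][O:3][C:5]1=O>>COC(OC)[C:8](C)=[C:5]=O.[CH2:9]=[O:3]`, C8 carries a methyl group and a dimethoxymethyl group, whose carbon holds two methoxy groups and one hydrogen; its other two bonds run to C9 and C5, and C8 is a stereocentre in the reactant. C9 is a methylene carbon between C8 and O3. C5 is the carbonyl carbon, double-bonded to an oxygen outside the ring and single-bonded to O3 and C8.

As drawn, from left to right, this step is a [2+2] cycloreversion of a beta-lactone to a ketene and a carbonyl compound.

The reactant is a lactone with one ring of four atoms: three carbons and one oxygen. The product side has two open-chain molecules. One is the ketene, with C8 double-bonded to C5, C5 double-bonded to its oxygen, and the methyl and dimethoxymethyl groups on C8, which is drawn with three neighbours and is no longer a stereocentre. The other is formaldehyde, made up of C9 with its two hydrogens and O3, the former ring oxygen. Two ring bonds break: C8-C9 breaks and O3-C5 breaks. No link appears between atoms that were unbonded in the reactant. C8-C5 rises to a double bond, and C9-O3 rises to a double bond.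

Each reaction energy is taken between the separate, relaxed molecules of the two sides; electronic energies in the gas phase are used throughout; both levels are run on one set of geometries, from B3LYP-D3(BJ)/def2-SVP. For this step the calculation gives a reaction energy of 40.5 kcal/mol at B3LYP-D3(BJ)/def2-SVP and of 41.3 kcal/mol at ωB97M-V/def2-TZVP, a shift of +0.8 kcal/mol. Over 167 counted steps of this class, the median shift is +1.3 kcal/mol and eight of ten fall between 0.0 kcal/mol and +1.8 kcal/mol; this step is among those counted and lies inside that span. For a further step in this class, add 1.3 kcal/mol to the value at B3LYP-D3(BJ)/def2-SVP, and the result estimates its reaction energy at ωB97M-V/def2-TZVP, allowing 1.3 kcal/mol, as far as that span reaches from the median; that margin is on the change of level alone. Worked on this step, 40.5 kcal/mol plus 1.3 kcal/mol makes 41.8 kcal/mol; the calculation at ωB97M-V/def2-TZVP has 41.3 kcal/mol, a gap of 0.5 kcal/mol, inside the margin.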